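Two bonds have to be made and two broken in `C=C[CH:2]([OH:3])[CH2:5]N[CH:1]=[CH2:7]>>C=C[CH:2]=[O:3].N1[CH:1]([CH3:7])[CH2:5]1`: C7-H3 and C1-C5 form, H3-O3 and C5-C2 break. C2-O3 rises to a double bond, and C1-C7 drops to a single bond. Read from the drawing, the hydroxyl hydrogen H3 leaves O3 and ends on the vinyl end carbon C7, while C5 parts from C2 and joins C1. One product keeps its vinyl group on C2 and carries a carbonyl group made of C2 and O3. The other product holds a three-membered ring of nitrogen, C1 and C5, with C7 as a methyl group on C1.

At the saddle point the reacting atoms form a ring of six atoms: H3, O3, C2, C5, C1 and C7. That saddle point and the minima on both sides were optimised at B3LYP-D3(BJ)/def2-SVP, and every other level here is a single point on those geometries. What has to be known about this one step? How far does each other level shift the barrier, and in which direction? How high does the barrier then stand at each level? What energy separates the two ends of the path?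

One convention comes ahead of any number: barriers are counted from the minimum at the reactant end of the path; unless something else is named they are given in electronic energy, in the gas phase, at B3LYP-D3(BJ)/def2-SVP.

Start with the level that keeps the basis set of the geometry. What does that change do? In the calculation, set against B3LYP-D3(BJ)/def2-SVP, B3LYP/def2-SVP//B3LYP-D3(BJ)/def2-SVP moves the barrier, counted from the minimum at the reactant end of the path, by 0.5 kcal/mol, which counts as about the same, both in electronic energy in the gas phase. The two remaining levels carry a different name and a different basis set. What do they do to the same saddle point? For the first of the pair, set against B3LYP-D3(BJ)/def2-SVP, M06-2X/def2-TZVP//B3LYP-D3(BJ)/def2-SVP raises the barrier, counted from the minimum at the reactant end of the path, by 4.1 kcal/mol, both in electronic energy in the gas phase. For the second, set against B3LYP-D3(BJ)/def2-SVP, ωB97M-V/def2-TZVP//B3LYP-D3(BJ)/def2-SVP raises the barrier, counted from the minimum at the reactant end of the path, by 4.2 kcal/mol, both in electronic energy in the gas phase.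

A shift gives a difference and leaves the height open. How high is the barrier itself? For this step, the barrier in electronic energy above the minimum at the reactant end of the path in the gas phase, always with the saddle point and the minima on both sides as optimised at B3LYP-D3(BJ)/def2-SVP, comes to 77.1 kcal/mol at B3LYP-D3(BJ)/def2-SVP, 77.5 kcal/mol at B3LYP/def2-SVP, 81.1 kcal/mol at M06-2X/def2-TZVP and 81.2 kcal/mol at ωB97M-V/def2-TZVP.

The last question concerns the two ends of the path, and a careful reader asks it level by level, starting from the level of the geometry. The optimised minima are separated by a reaction energy of 21.4 kcal/mol in electronic energy between the minima at the two ends of the path at B3LYP-D3(BJ)/def2-SVP in the gas phase. Next in the same order stands a reaction energy of 19.2 kcal/mol in electronic energy between the minima at the two ends of the path at B3LYP/def2-SVP//B3LYP-D3(BJ)/def2-SVP in the gas phase. Then comes a reaction energy of 20.4 kcal/mol in electronic energy between the minima at the two ends of the path at M06-2X/def2-TZVP//B3LYP-D3(BJ)/def2-SVP in the gas phase. The sequence closes with a reaction energy of 19.6 kcal/mol in electronic energy between the minima at the two ends of the path at ωB97M-V/def2-TZVP//B3LYP-D3(BJ)/def2-SVP in the gas phase.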